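`[H]/[N:3]=[C:4](/C)[CH:5](N)[C:8](C)=O`

Bonds to make and break: that is where I start. N3-C8 forms. C8-C5 breaks. That is the whole trade as drawn: the acetyl carbon C8 leaves carbon C5 and lands on nitrogen N3.

I write the step out: `[H]/[N:3]=[C:4](/C)[CH:5](N)[C:8](C)=O>>C[C:8](=O)[NH:3]/[C:4](C)=[CH:5]/N`. In the reactant `[H]/[N:3]=[C:4](/C)[CH:5](N)[C:8](C)=O`, N3 is an imine nitrogen, doubly bonded to C4 and carrying one hydrogen. C4 holds a methyl group and is joined to C5. C5 carries the amino group, a hydrogen and C8. C8 is the carbonyl carbon of the acetyl group.

Now the consequences. N3-C4 drops to a single bond. C4-C5 rises to a double bond. The product `C[C:8](=O)[NH:3]/[C:4](C)=[CH:5]/N` has N3 as an amide nitrogen on C8, and the amino group still on C5.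

What does the saddle point look like? The reacting atoms are N3, C4, C5 and C8. At the saddle point they form a ring of four atoms. I commit to that and move on.

What is open? How high is the barrier at the level that found the geometries? What do the other levels give on those same structures? How does the number move from level to level?

I need a convention for the energies: what follows is electronic energy at B3LYP-D3(BJ)/def2-SVP in the gas phase wherever nothing else is named, with each barrier counted from the minimum at the reactant end of the path.

Barriers, then. For the acetyl shift the calculation gives a 57.0 kcal/mol barrier in electronic energy above the minimum at the reactant end of the path at B3LYP-D3(BJ)/def2-SVP in the gas phase. Next I take away the dispersion term and find a 57.5 kcal/mol barrier in electronic energy above the minimum at the reactant end of the path at B3LYP/def2-SVP//B3LYP-D3(BJ)/def2-SVP in the gas phase. Then I change both functional and basis set, and the calculation gives a 61.5 kcal/mol barrier in electronic energy above the minimum at the reactant end of the path at ωB97M-V/def2-TZVP//B3LYP-D3(BJ)/def2-SVP in the gas phase.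

Reaction energies get their own look. The geometry's own level yields a -13.2 kcal/mol reaction energy in electronic energy between the minima at the two ends of the path at B3LYP-D3(BJ)/def2-SVP in the gas phase. The uncorrected level has a -14.9 kcal/mol reaction energy in electronic energy between the minima at the two ends of the path at B3LYP/def2-SVP//B3LYP-D3(BJ)/def2-SVP in the gas phase. The third level returns a -8.9 kcal/mol reaction energy in electronic energy between the minima at the two ends of the path at ωB97M-V/def2-TZVP//B3LYP-D3(BJ)/def2-SVP in the gas phase.

Now the shifts, same order. On dispersion, at B3LYP-D3(BJ)/def2-SVP, in electronic energy, the D3(BJ) dispersion term moves the barrier, counted from the minimum at the reactant end of the path, by 0.5 kcal/mol, which counts as about the same. For the third level, set against B3LYP-D3(BJ)/def2-SVP, ωB97M-V/def2-TZVP//B3LYP-D3(BJ)/def2-SVP raises the barrier, counted from the minimum at the reactant end of the path, by 4.5 kcal/mol, both in electronic energy in the gas phase.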